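In `[CH:3]#[N+:9][S-:8]`, the carbon C3 carries one hydrogen atom and no other group; in `CC[C:7]#[C:1]C(=O)OC`, each carbon of the triple bond carries a group, an ethyl group on C7 and a methyl ester on C1. The labelled molecule `[CH:3]#[N+:9][S-:8]` is an open chain of three heavy atoms, in the sequence C3, N9, S8. C3 is joined to N9 by a triple bond, N9 bears a formal positive charge, and the terminal atom S8 bears a formal negative charge. The labelled molecule `CC[C:7]#[C:1]C(=O)OC` is a methyl ester whose carbonyl carbon is attached to C1. C1 is joined to C7 by a triple bond, and C7 bears the ethyl group. The two ends of the three-atom chain meet the two carbons of the triple bond. In one reaction step, C3-C1 forms, joining the hydrogen-bearing carbon to the ester-bearing carbon, and S8-C7 forms, joining sulfur to the ethyl-bearing carbon. C3-N9 and C1-C7, each triple as drawn in the reactants, appear as ring bonds in the product. No bond breaks as drawn, and no atom is lost: `[CH:3]#[N+:9][S-:8].CC[C:7]#[C:1]C(=O)OC>>CC[c:7]1[s:8][n:9][cH:3][c:1]1C(=O)OC`. The product, `CCc1sncc1C(=O)OC`, is an isothiazole, a five-membered ring of one sulfur, one nitrogen and three carbon atoms, with sulfur and nitrogen adjacent. Its labelled form, `CC[c:7]1[s:8][n:9][cH:3][c:1]1C(=O)OC`, gives the ring sequence C7, S8, N9, C3, C1, closing back to C7. The ethyl group stays on C7, now the ring carbon next to sulfur. The methyl ester stays on C1, the ring carbon between C7 and C3. The hydrogen stays on C3, which lies between N9 and C1. The ethyl chain and the ester group appear unaltered in the product.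

For this reaction's class there is a card, counted over 39 reactions that we computed ourselves; as drawn, each is a 1,3-dipolar cycloaddition of a nitrile sulfide to an alkyne, and each has a path that joins its two ends; all of them pair a nitrile sulfide with an internal alkyne, and vary in the group on the nitrile sulfide's carbon and in the group on the beta carbon of the alkynoate. A barrier counts from the separated molecules; all energies are electronic, at ωB97M-V/def2-TZVP//B3LYP-D3(BJ)/def2-SVP in the gas phase. The card's barriers have a median of 5.6 kcal/mol; eight of ten lie between 2.6 kcal/mol and 9.3 kcal/mol. Tried on its own members, each left out in turn, the median of the others misses the calculated barrier by 2.5 kcal/mol on the mean; 44% of these estimates lie within two kcal/mol. Left out in its turn, this reaction is given 5.5 kcal/mol. The barrier from the calculation itself is 8.4 kcal/mol. This barrier lies inside the span in which eight of ten of the card's barriers lie. At 2.9 kcal/mol too low, the estimate's miss is about as large as the card's mean error of 2.5 kcal/mol. At the saddle point, C3-C1 measures 2.30 Å to 2.51 Å in eight of ten of the card's reactions, 2.42 Å by the card's estimate and 2.30 Å in the calculation; S8-C7 measures 2.61 Å to 2.88 Å in eight of ten of the card's reactions, 2.70 Å by the card's estimate and 2.87 Å in the calculation. The saddle point is early, judged by how far the bond changes have come.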